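The groups around the reacting atoms can be read straight from the drawing: `C[C:5]#[N+:6][CH-:3]/[CH:9]=[C:1](/C1CCCC1)[CH3:7]>>C/[CH:5]=[N:6]/[CH:3]=[CH:9]\[C:1](C1CCCC1)=[CH2:7]`. The step drawn here, read from left to right, is a [1,6] shift of hydrogen from a methyl group, cis to the dipole on the far carbon of the vinyl group, to the nitrile carbon of a C-vinyl nitrile ylide, giving a 2-azatriene. On the left, C5 carries a methyl group and a triple bond to N6, and N6 bears the formal positive charge. N6 is joined to C3, a carbon with one hydrogen and the formal negative charge. C3 is joined to C9, which also has one hydrogen, and C9 has a double bond to C1. C1 bears two groups: a cyclopentyl ring and the methyl group C7, one of whose hydrogens is H7. In the step, the H7-C7 bond breaks and the H7-C5 bond forms. C7-C1 rises to a double bond, C1-C9 drops to a single bond, and C9-C3 rises to a double bond. The product is a neutral chain with no formal charges. New in it are the methylene end at C7 and the former H7 on C5, which now has a double bond to N6 beside its methyl group. Both barriers count from the reactant at its lowest located minimum, at B3LYP-D3(BJ)/def2-SVP in the gas phase, with geometries and harmonic frequencies of that level; in this class one molecule passes through the saddle point. To the electronic barrier is added the change in zero-point energy, the energy that a molecule's vibrations keep even at absolute zero. This step's barrier goes from 13.8 kcal/mol in electronic energy to 11.6 kcal/mol with zero-point energy: by -2.2 kcal/mol. A median correction of -2.2 kcal/mol comes from 166 counted steps of the class; the range -2.5 kcal/mol to -2.0 kcal/mol covers four of five; the step told here lies inside that range. Once 2.2 kcal/mol was taken off, the electronic barrier came within the margin, 0.3 kcal/mol, of the barrier with zero-point energy in at least four of five counted steps; estimate a further step likewise. Applied here the rule yields 11.6 kcal/mol, the calculation 11.6 kcal/mol; that leaves 0.0 kcal/mol, which is inside the margin.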